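Reading the groups off the drawing, with labels on the reacting atoms: `COC(=O)[N-:9][N+:3](C)=[CH2:6].COB(OC)[C:8]#[CH:1]>>COB(OC)[C:8]1=[CH:1][N:9](C(=O)OC)[N:3](C)[CH2:6]1`.

As drawn, from left to right, this step is a 1,3-dipolar cycloaddition of an azomethine imine to an alkyne.

Start with the azomethine imine. N9 carries the formal negative charge and a methoxycarbonyl group. Its neighbour N3 carries the formal positive charge and a methyl group, and it is double-bonded to C6, a methylene end with two hydrogens and no other substituent. The other molecule is the alkyne. C8 bears a boron atom with two methoxy groups on it, and C1, at the other end of the triple bond, bears one hydrogen.

The right side has one molecule, which holds every atom of both reactants. It is neutral as drawn, with no formal charge on any atom. It contains a five-membered ring of three carbons and two adjacent nitrogens.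

Two bonds are new. C6-C8 forms, joining the methylene end of the azomethine imine to the boron-bearing alkyne carbon. N9-C1 forms, joining the nitrogen with the methoxycarbonyl group to the hydrogen-bearing alkyne carbon. No bond breaks in the drawing. C6-N3 drops to a single bond. C8-C1, a triple bond on the left, is the one double bond of the ring on the right. This pairing of ends places the boron group and the methoxycarbonyl group on ring atoms separated by C1.

A reaction energy is the difference between the separate, relaxed molecules of the two sides; the geometries come from B3LYP-D3(BJ)/def2-SVP and stay the same at both levels; electronic energies in the gas phase are used throughout.

At M06-2X/def2-TZVP this step's reaction energy is -58.6 kcal/mol; at ωB97M-V/def2-TZVP it is -60.8 kcal/mol; the shift is -2.2 kcal/mol.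

Within the class, over 137 counted steps, the shift has a median of -3.2 kcal/mol, eight of ten from -4.0 kcal/mol to -2.5 kcal/mol; this step is among those counted and lies over that span.

On a further step of the class, take 3.2 kcal/mol off the value at M06-2X/def2-TZVP, and the result estimates its reaction energy at ωB97M-V/def2-TZVP, usually to within 0.8 kcal/mol, that span's farthest reach from its median; it is the shift's spread that the margin measures: how near either level comes to the true value is another matter.

This step by the rule: -58.6 kcal/mol less 3.2 kcal/mol comes to -61.8 kcal/mol, against -60.8 kcal/mol at ωB97M-V/def2-TZVP, a gap of 1.0 kcal/mol, outside the margin.

How often such an estimate holds was counted on some computed cases of the class; for further cases it may hold less often.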